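Let us start with what stands on the board. The reactant is `O=[C:5](O)[C:3](=[C:4]=[NH:6])[OH:2]`. C3 carries three things: the hydroxyl oxygen O2, the carboxylic acid carbon C5, and a double bond to C4. C4 has only two neighbours, C3 on one side and the nitrogen N6 on the other, and it is drawn with a double bond to each. N6 bears one hydrogen. The acid group itself, with its carbonyl oxygen and its hydroxyl, appears unchanged on both sides of the arrow.

Now the product, `[H]/[N:6]=[C:4]([C:5](=O)O)/[C-:3]=[O+:2]/[H]`. Here the acid carbon sits on C4, next door to where it was. So C5-C3 breaks and C5-C4 forms, and the whole acid group moves over by one carbon. What remains at C3 is a carbon with only two neighbours, C4 and O2, drawn with a negative formal charge next to a positively charged O2 that still holds its hydrogen. C3-C4, drawn double in the reactant, drops to a single bond. C3-O2, drawn single in the reactant, rises to a double bond.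

What does the saddle point look like? The carbon that migrates is held between the atom it leaves and the atom it goes to, and the reacting atoms C3, C4 and C5 form a ring of three atoms there. The saddle point and the minima on both sides of it were optimised at B3LYP-D3(BJ)/def2-SVP; the other levels we look at are single points on those geometries.

That leaves us with our questions. How high is the barrier for this shift of an acid group? And how much does the number depend on the level at which we ask? Before any energy goes on the board we fix our convention: unless something else is named, an energy here is an electronic energy at B3LYP-D3(BJ)/def2-SVP in the gas phase, and a barrier is counted from the minimum at the reactant end of the path.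

We take the shifts before the barriers. What does the dispersion term do within the geometry's own level? In the calculation, at B3LYP-D3(BJ)/def2-SVP, in electronic energy, the D3(BJ) dispersion term moves the barrier, counted from the minimum at the reactant end of the path, by 0.2 kcal/mol, which counts as about the same. Next we change both functional and basis set: set against B3LYP-D3(BJ)/def2-SVP, M06-2X/def2-TZVP//B3LYP-D3(BJ)/def2-SVP moves the barrier, counted from the minimum at the reactant end of the path, by 0.7 kcal/mol, which counts as about the same, both in electronic energy in the gas phase. For the remaining level, set against B3LYP-D3(BJ)/def2-SVP, ωB97M-V/def2-TZVP//B3LYP-D3(BJ)/def2-SVP moves the barrier, counted from the minimum at the reactant end of the path, by 0.7 kcal/mol, which counts as about the same, both in electronic energy in the gas phase.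

Now we write the barriers themselves side by side, in the same order of levels: with the saddle point and the minima on both sides kept as optimised at B3LYP-D3(BJ)/def2-SVP, the barrier in electronic energy above the minimum at the reactant end of the path in the gas phase comes to 60.2 kcal/mol at B3LYP-D3(BJ)/def2-SVP, 60.3 kcal/mol at B3LYP/def2-SVP, 60.8 kcal/mol at M06-2X/def2-TZVP and 59.4 kcal/mol at ωB97M-V/def2-TZVP.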